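Read as drawn, `COC(OC)/[CH:3]=[CH:5]/[O:8][CH2:4][CH:7]=[CH2:2]>>COC(OC)[C@@H:3]([CH2:2][CH:7]=[CH2:4])[CH:5]=[O:8]` places a single group other than hydrogen on its reacting atoms: a dimethoxymethyl group, bonded to C3. C3 is a vinylic carbon with one hydrogen, double-bonded to C5. C5 also carries one hydrogen and is bonded to the ether oxygen O8, and the drawn reactant places the dimethoxymethyl group and O8 trans across that double bond. On the other side of O8 stands an allyl unit that bears hydrogens alone: the methylene carbon C4, then the methine carbon C7, then the terminal methylene carbon C2, with the double bond between C7 and C2. Neither molecule as drawn contains a ring.

The step drawn here, read from left to right, is a Claisen-type [3,3]-sigmatropic rearrangement of an allyl vinyl or allyl aryl ether, sulfide or amine.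

Six atoms take part in the bond changes, and they lie along the chain C3, C5, O8, C4, C7, C2. One bond forms and one breaks. C3-C2 forms and joins the two ends of that chain. O8-C4 breaks and cuts the ether link. The four remaining bonds of the chain change their order. C5-O8 rises to a double bond, and C4-C7 rises to a double bond. C3-C5 drops to a single bond, and C7-C2 drops to a single bond.

The product `[CH2:4]=[CH:7][CH2:2][C@@H:3]([CH:5]=[O:8])C(OC)OC` is an aldehyde, with C5 carrying one hydrogen and double-bonded to O8. C5 remains bonded to C3, which is now a saturated carbon with four different substituents: a hydrogen, the dimethoxymethyl group, C5 and the methylene carbon C2. It is drawn as a stereocentre with one configuration. C2 is bonded to C7, and the double bond of the allyl unit now runs from C7 to C4, which has become the terminal methylene carbon. The dimethoxymethyl group stays on C3 throughout, and none of its own bonds stands among those that change. In the calculation, the six reacting atoms form a ring at the saddle point, with the shape of a boat.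

Counted from the minimum at the reactant end of the path, the energies are electronic, at B3LYP-D3(BJ)/def2-SVP in the gas phase; how far a bond has come is measured by the share made of its change in Wiberg bond order from end to end of the path. The step has a barrier of 29.7 kcal/mol and a reaction energy of -18.6 kcal/mol. At the saddle point C3-C2 measures 2.42 Å (bond order 0.27) and O8-C4 measures 1.98 Å (bond order 0.39). On the mean the two forming and breaking bonds have come 43% of their way at the saddle point; the 2,117 steps of its class computed alike show a median of 44%, eight of ten between 37% and 54%: this step lies inside that span. These steps split at their median reaction energy, -16.3 kcal/mol: the more downhill half has its saddle points at a median of 41%, the other half at 46%: in this class the bonds have come less far at the saddle points of the more downhill steps; this step is of the more downhill half. Three classes, computed alike and ordered by their median reaction energies, each with that median and, behind it, the median of how far the bonds have come at its saddle points: 67 steps of the kind a diimide reduction of an alkyne: -89.5 kcal/mol, 15%; this step's own class, 2,117 steps: -16.3 kcal/mol, 44%; 158 steps of the kind a loss of carbon monoxide from a furan-2,3-dione to an alpha-oxoketene: +18.8 kcal/mol, 69%. Within 10 points of the median of this step's class: there lie eight of ten or more of its steps, and so much a next step of the class has to allow for; less far the more downhill that next step is.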